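Two bonds have to be made in `C[N+:8](=[CH2:2])[CH2-:7].C[C:5]#[C:1]c1cccc([N+](=O)[O-])c1>>C[N:8]1[CH2:2][C:5](C)=[C:1](c2cccc([N+](=O)[O-])c2)[CH2:7]1`: C2-C5 and C7-C1. No bond is drawn as broken. As drawn, from left to right, this step is a 1,3-dipolar cycloaddition of an azomethine ylide to an alkyne.

Start with the ylide, `C[N+:8](=[CH2:2])[CH2-:7]`. N8 carries a methyl group and the formal positive charge, and it is double-bonded to C2. C7 is a methylene carbon with the formal negative charge, and it is joined to N8 by a single bond. Now the alkyne, `C[C:5]#[C:1]c1cccc([N+](=O)[O-])c1`. The triple bond runs between C5, which carries a methyl group, and C1, which carries a benzene ring with a nitro group in the meta position. Nothing on that ring changes as drawn.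

The drawing fixes the pairing: C2 goes to C5, the carbon with the methyl group, and C7 goes to C1, the carbon with the benzene ring. C7 is joined to C1 and C2 to C5, so a ring closes. In `C[N:8]1[CH2:2][C:5](C)=[C:1](c2cccc([N+](=O)[O-])c2)[CH2:7]1` that ring has five atoms: N8, C2, C5, C1 and C7. C2-N8 drops to a single bond. C5-C1 goes from a triple bond to a double bond, and N8 keeps its methyl group.

For anyone planning this reaction, the drawing leaves open what the step costs and where its top sits. Unless the sentence names something else, read every energy as electronic energy at B3LYP-D3(BJ)/def2-SVP in the gas phase and every barrier as measured from the complex of the two partners. Also, the bond orders are of Wiberg's kind, in the IAO basis.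

Where does the transition state lie? The transition state lies at 26% of the stretch of the path in which the bonds change. How high is it? The climb comes out as a barrier of 6.0 kcal/mol above the complex of the two partners, in electronic energy at B3LYP-D3(BJ)/def2-SVP in the gas phase, with a barrier of 7.2 kcal/mol above the complex of the two partners, in electronic energy at ωB97M-V/def2-TZVP//B3LYP-D3(BJ)/def2-SVP in the gas phase beside it. How far have the two forming bonds come at that point? Early or late is judged here by the bond orders: on average the two forming bonds have come 18% of their way at the transition state (early under 40%, late over 60%), which makes it early; the place on the way, in per cent of the stretch, is a second measure. The path has a single stage.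

Watch the pairs C2-C5 and C7-C1 along the path: once 48% of the stretch of the path in which the bonds change lies behind, the electronic energy at B3LYP-D3(BJ)/def2-SVP in the gas phase has come to 0.4 kcal/mol above the complex of the two partners; C2-C5 measures 2.05 Å (bond order 0.55), C7-C1 measures 2.39 Å (0.35). Then, for C2-C5 and C7-C1, once 97% of that stretch lies behind, the energy has come to -53.4 kcal/mol; C2-C5 measures 1.55 Å (bond order 0.97), C7-C1 measures 1.61 Å (0.93).

At 97% of that stretch the path is not yet at its end: the energy there lies 20.4 kcal/mol above the minimum at the product end of the path. The calculation gives a -73.8 kcal/mol reaction energy between the minima at the two ends of the path, in electronic energy at B3LYP-D3(BJ)/def2-SVP in the gas phase.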